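Read off the drawing, the reactant `C1CC1[C@H:6]1[CH:2]=[N:1][CH2:8]1` is a four-membered ring of three carbons and one nitrogen, and it carries one substituent: a cyclopropyl group on C6. C6 is the saturated ring carbon next to the imine carbon C2; besides the cyclopropyl group it bears one hydrogen, and it is a stereocentre as drawn. C2 bears one hydrogen and is doubly bonded to N1, which has no substituent beyond the ring. C8 is a methylene carbon joined to N1 and to C6. The step as drawn is `C1CC1[C@H:6]1[CH:2]=[N:1][CH2:8]1>>C1CC1/[CH:6]=[CH:2]\[N:1]=[CH2:8]`. As drawn, from left to right, this step is a four-electron ring opening of a 1-azetine. C6-C8 breaks, and the ring opens between the carbon that bears the cyclopropyl group and the methylene carbon. C6-C2 rises to a double bond. N1-C8 rises to a double bond. C2-N1 drops to a single bond. No new connection between atoms arises, and no hydrogen moves: the hydrogens on C2 and C8 stay on those carbons. The cyclopropyl group is present on both sides, and none of its bonds is among those that change. What is new in the product is an open chain with two double bonds, C6-C2 and N1-C8, joined through N1 and C2. C8 is now a methylene end, and C6 is a doubly bonded carbon in place of a stereocentre. The drawn C6-C2 double bond places the cyclopropyl group and N1 on the same side. Geometries from B3LYP-D3(BJ)/def2-SVP; on them electronic energies in the gas phase, barriers from the reactant at its lowest located minimum. This step's barrier is 37.1 kcal/mol at B3LYP-D3(BJ)/def2-SVP and 40.9 kcal/mol at ωB97M-V/def2-TZVP: it moves by +3.8 kcal/mol. In its class, 328 steps computed alike, the same change comes to +3.7 kcal/mol in the median and to between +2.7 kcal/mol and +5.3 kcal/mol in eight of ten: this step lies inside that span. A next step of this class computed alike: its barrier at B3LYP-D3(BJ)/def2-SVP plus the class's median, give or take 1.6 kcal/mol, is what to expect at ωB97M-V/def2-TZVP: it held in eight of ten or more of these steps. Held against this step: the sum, 40.8 kcal/mol, lies 0.1 kcal/mol from the barrier at ωB97M-V/def2-TZVP, 40.9 kcal/mol: inside the allowance.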